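Which barrier and which transition state belong to the step `N#CC[CH:8]=[CH2:1].CC(C)[C:7](=[O:4])[O:5][OH:10]>>N#CC[C@@H:8]1[CH2:1][O:10]1.CC(C)[C:7]([OH:4])=[O:5]`?

On seeing the structures the forecaster thought that the cyano group on the methylene next to C8 should draw electron density from the double bond. As drawn, from left to right, this step is an epoxidation of an alkene by a peracid (the Prilezhaev reaction). Partner A is `[CH2:1]=[CH:8]CC#N`, which bears C1 and C8, and partner B is `CC(C)[C:7](=[O:4])[O:5][OH:10]`, which bears O4, O5, C7, H10 and O10. Partner A has its double bond between the terminal carbon C1 and C8, and C8 bears the cyanomethyl group. In partner B, C7 bears the isopropyl group, a double bond to O4 and a single bond to O5; O5 is joined to O10, and O10 carries H10. The drawn products show C1-O10, C8-O10 and H10-O4 as new bonds, while O10-H10 and O10-O5 are lost. C1-C8 drops to a single bond, O5-C7 rises to a double bond and C7-O4 drops to a single bond.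

The alkene would then be a poorer nucleophile, and the transfer of an electrophilic oxygen should face a raised barrier. The forecaster expected the isopropyl group to blunt the peracid slightly, and it thought that joining two molecules would add an entropic cost. The forecaster judged the height of the free-energy barrier from these three effects. The forecaster reasoned that C8 would bear developing positive character better, so that C8-O10 should be the longer of the two forming bonds. It expected H10 to stay on O10 at the saddle point, because the hydrogen shift and the carbonyl reorganization would trail the oxygen transfer. The forecaster concluded that long carbon-oxygen bonds, a peroxide bond stretched slightly and a hydrogen still in place would mean an early transition state.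

Now the calculation. The path runs in one stage. Consider the two carbon-oxygen contacts at its saddle point. C8-O10 at the transition state, 1.95 Å, is shorter than C1-O10, 2.13 Å. The blind forecast of 2.20 Å for C8-O10 at the transition state proved 0.25 Å too long. For comparison, the finished ring carries C1-O10 measuring 1.43 Å at the product end of the path and C8-O10 measuring 1.42 Å.

The hydrogen comes next. Partner B starts with O10-H10 measuring 0.99 Å at the reactant end of the path, and the saddle point has O10-H10 measuring 1.02 Å at the transition state. The forecast of 1.02 Å for O10-H10 proved exactly right, which counts as a hit. The same structure has H10-O4 measuring 1.55 Å, and the finished acid ends with H10-O4 measuring 0.99 Å at the product end of the path. The peroxide link spans O10-O5 measuring 1.43 Å at the reactant end of the path and O10-O5 measuring 1.86 Å at the transition state.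

How far has each bond come? For this question, charges are IAO charges and bond orders are Wiberg bond orders in the IAO basis, at B3LYP-D3(BJ)/def2-SVP. The old double bond stands at a C1-C8 bond order of 1.50 at the transition state. Around C7 the optimised structure has an O5-C7 bond order of 1.35 and a C7-O4 bond order of 1.54. For the carbon-oxygen pair, C1-O10 has covered 34% of the way to its product bond order, and C8-O10 has covered 39% of the way to its product bond order. At the peroxide link, O10-O5 has covered 49% of the way to its product bond order. On the hydrogen's side, O10-H10 has covered 15% of the way to its product bond order, and H10-O4 has covered 18% of the way to its product bond order. On average the several forming and breaking bonds stand at 31% of their change in bond order. The saddle point also has a synchronicity of 0.77 at the transition state. The blind forecast that the transition state would be early holds: this is an early transition state. Along the path C8-O10 changes before O10-H10, and along the path O10-H10 lags behind O10-O5.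

Between the partners, partner A has given up 0.31 e of charge at the transition state, and partner B has taken up 0.31 e of charge at the transition state. The calculation places -0.15 e on O5 at the reactant end of the path and -0.34 e on O5 at the transition state.

The height of the path remains, and what follows is free energy (harmonic, 1 atm) at ωB97M-V/def2-TZVP on geometries from B3LYP-D3(BJ)/def2-SVP in the gas phase, with each barrier counted from the separated molecules, wherever nothing else is named. The whole step comes with a reaction energy of -46.6 kcal/mol between the separate, relaxed molecules of the two sides, in free energy (harmonic, 1 atm) at ωB97M-V/def2-TZVP//B3LYP-D3(BJ)/def2-SVP in the gas phase. The cost of reaching the saddle point can be split between the partners. The electronic distortion energy of partner A at B3LYP-D3(BJ)/def2-SVP in the gas phase, 2.8 kcal/mol, is smaller than that of partner B, 29.2 kcal/mol. The 2.8 kcal/mol of electronic energy to distort partner A, the 29.2 kcal/mol of electronic energy to distort partner B and the electronic interaction energy of -16.3 kcal/mol between them add up to the barrier of 15.7 kcal/mol in electronic energy above the separated molecules at B3LYP-D3(BJ)/def2-SVP in the gas phase. For the height itself, one set of structures, the saddle point and the minima on both sides as optimised at B3LYP-D3(BJ)/def2-SVP, gives a barrier in free energy (harmonic, 1 atm) above the separated molecules in the gas phase of 26.8 kcal/mol at B3LYP-D3(BJ)/def2-SVP, 40.8 kcal/mol at M06-2X/6-311+G(d,p), 35.8 kcal/mol at ωB97X-D/6-311+G(d,p), 38.4 kcal/mol at ωB97X-D/def2-TZVP and 38.8 kcal/mol at ωB97M-V/def2-TZVP. The blind forecast of 30.0 kcal/mol for the barrier in free energy (harmonic, 1 atm) above the separated molecules at ωB97M-V/def2-TZVP//B3LYP-D3(BJ)/def2-SVP in the gas phase proved 8.8 kcal/mol too low.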